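`CC(=O)[C:7]#[N+:3][O-:1].C[C:6](C)=[CH:5]C=O`

Look at the bonds before anything else. C7-C6 forms and O1-C5 forms; these are the two new bonds of the step. In the drawn structures C7-N3 drops to a double bond and C6-C5 drops to a single bond. That is the whole ledger, so let us put the molecules beside it.

One partner is `CC(=O)[C:7]#[N+:3][O-:1]`. You see an acetyl group on C7, then N3 with a formal positive charge, then O1 with a formal negative charge at the end of the chain. The other partner is `C[C:6](C)=[CH:5]C=O`. Here C6 carries two methyl groups, and C5 carries one hydrogen and the aldehyde group. The product is `CC(=O)[C:7]1=[N:3][O:1][C@H:5](C=O)[C:6]1(C)C`, a ring of five atoms as drawn, in which C7, N3, O1, C5 and C6 follow one another round the circle. C6 keeps its two methyl groups in that ring and C5 keeps its aldehyde group.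

What do you want to know about such a step? Where along the path does the transition state lie? How high is it? And do the two new bonds change together or one after the other?

To talk about bonds that are only partly there you need a measure: by bond order is meant the Wiberg bond order in the IAO basis, by charge the IAO charge. You also need a convention for the energies: the level is B3LYP-D3(BJ)/def2-SVP in the gas phase and the energies are given in electronic energy, unless something else is named; a barrier is counted from the complex of the two partners.

Now walk the path from the reactant end. Where do you stop to look? At the top of the energy profile, with your eye on the two gaps that have to close, the one from carbon to carbon and the one from oxygen to carbon. In the calculation, 30% into the stretch of the path in which the bonds change, the electronic energy at B3LYP-D3(BJ)/def2-SVP in the gas phase stands at 16.9 kcal/mol above the complex of the two partners; C7-C6 is 2.14 Å long (bond order 0.33), O1-C5 is 2.42 Å long (0.17). Compare the two lengths and the two bond orders for yourself.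

How high is the top, then? The path's own level gives a barrier in electronic energy above the complex of the two partners at B3LYP-D3(BJ)/def2-SVP in the gas phase that comes to 16.9 kcal/mol. On the same geometries, the second level yields a barrier in electronic energy above the complex of the two partners at ωB97M-V/def2-TZVP//B3LYP-D3(BJ)/def2-SVP in the gas phase that comes to 19.9 kcal/mol.

What about the sequence of the two new bonds? Over the whole stretch, along the path C7-C6 changes before O1-C5.

Now go on to the product end. What is there to look at? The same two contacts again, now as members of the ring, and the energy counted from the same starting point. Keep both bond orders in view and note where each one stands. Computed for that place, 98% into the stretch of the path in which the bonds change, the electronic energy at B3LYP-D3(BJ)/def2-SVP in the gas phase stands at 20.4 kcal/mol below the complex of the two partners; C7-C6 is 1.55 Å long (bond order 0.95), O1-C5 is 1.61 Å long (0.82).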